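The ring in which the bonds change holds six atoms at the saddle point of `CC[C:9]([C:6](C)=[CH2:7])=[CH2:1].FC(F)C[CH:2]=[O:4]>>CC[C:9]1=[C:6](C)[CH2:7][O:4][C@@H:2](CC(F)F)[CH2:1]1`: C1, C9, C6 and C7 of the diene `C=C(C)C(=C)CC`, and C2 and O4 of the aldehyde `O=CCC(F)F`. The transition state is endo.

As drawn, from left to right, this step is a hetero-Diels-Alder reaction of a diene with a heterodienophile.

Which bonds must change? C1 and C7 are the methylene ends of the diene. C2 is the carbonyl carbon of the aldehyde, and O4 is its oxygen. C6 carries the methyl group, C9 carries the ethyl group, and C2 carries the difluoroethyl chain. Across the arrow, C1-C2 forms and C7-O4 forms. C9-C6 rises to a double bond, while C1-C9, C6-C7 and C2-O4 each drop to a single bond.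

At which level was this structure found? The saddle point and the minima on both sides were optimised at B3LYP-D3(BJ)/def2-SVP. Every other level here is a single point on those geometries.

What does leaving the geometry's own level do to the barrier? The setting, unless another is named: electronic energy, B3LYP-D3(BJ)/def2-SVP, the gas phase, with a barrier measured from the separated molecules. One level keeps the basis set and changes the functional. For that level, in electronic energy in the gas phase, the change from B3LYP-D3(BJ)/def2-SVP to PBE0-D3(BJ)/def2-SVP//B3LYP-D3(BJ)/def2-SVP lowers the barrier, counted from the separated molecules, by 1.2 kcal/mol. Three levels remain, and they share one functional across three basis sets. Taking the first of these, in electronic energy in the gas phase, the change from B3LYP-D3(BJ)/def2-SVP to M06-2X/6-31G(d)//B3LYP-D3(BJ)/def2-SVP raises the barrier, counted from the separated molecules, by 3.7 kcal/mol. With the second, in electronic energy in the gas phase, the change from B3LYP-D3(BJ)/def2-SVP to M06-2X/6-311+G(d,p)//B3LYP-D3(BJ)/def2-SVP raises the barrier, counted from the separated molecules, by 6.5 kcal/mol. With the third, in electronic energy in the gas phase, the change from B3LYP-D3(BJ)/def2-SVP to M06-2X/def2-TZVP//B3LYP-D3(BJ)/def2-SVP raises the barrier, counted from the separated molecules, by 8.8 kcal/mol.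

How high is the barrier itself at each level? The closure of the ring starts from a 16.1 kcal/mol barrier above the separated molecules, in electronic energy at B3LYP-D3(BJ)/def2-SVP in the gas phase. The next level in the series assigns it a 14.9 kcal/mol barrier above the separated molecules, in electronic energy at PBE0-D3(BJ)/def2-SVP//B3LYP-D3(BJ)/def2-SVP in the gas phase. The three remaining levels then stand in their turn. The calculation has a 19.8 kcal/mol barrier above the separated molecules, in electronic energy at M06-2X/6-31G(d)//B3LYP-D3(BJ)/def2-SVP in the gas phase. Next comes a 22.6 kcal/mol barrier above the separated molecules, in electronic energy at M06-2X/6-311+G(d,p)//B3LYP-D3(BJ)/def2-SVP in the gas phase. The series closes with a 24.9 kcal/mol barrier above the separated molecules, in electronic energy at M06-2X/def2-TZVP//B3LYP-D3(BJ)/def2-SVP in the gas phase.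

What separates the two sides of the reaction, the starting molecules and the product `CCC1=C(C)CO[C@@H](CC(F)F)C1`? The geometry's own level assigns the step a -31.9 kcal/mol reaction energy between the separate, relaxed molecules of the two sides, in electronic energy at B3LYP-D3(BJ)/def2-SVP in the gas phase. The second level in the series gives a -40.4 kcal/mol reaction energy between the separate, relaxed molecules of the two sides, in electronic energy at PBE0-D3(BJ)/def2-SVP//B3LYP-D3(BJ)/def2-SVP in the gas phase. The three single points that share a functional come next, in the same order as before. The first of them has a -37.0 kcal/mol reaction energy between the separate, relaxed molecules of the two sides, in electronic energy at M06-2X/6-31G(d)//B3LYP-D3(BJ)/def2-SVP in the gas phase. The second has a -32.6 kcal/mol reaction energy between the separate, relaxed molecules of the two sides, in electronic energy at M06-2X/6-311+G(d,p)//B3LYP-D3(BJ)/def2-SVP in the gas phase. The third has a -31.4 kcal/mol reaction energy between the separate, relaxed molecules of the two sides, in electronic energy at M06-2X/def2-TZVP//B3LYP-D3(BJ)/def2-SVP in the gas phase.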